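How high is the barrier of the step `C[C:6]#[N+:9][CH2-:2].COC[C:8]#[N:3]>>COC[C:8]1=[N:3][CH2:2][N:9]=[C:6]1C`, and what does that word stand for in each kind of energy?

Two bonds have to be made, C6-C8 and C2-N3, and none has to be broken as drawn. C2 is the methylene end of `[CH2-:2][N+:9]#[C:6]C`, and C6 is its carbon bearing the methyl group. C8 and N3 are the cyano group of `COC[C:8]#[N:3]`. C8-N3 is drawn as a triple bond in the nitrile and as a double bond in the product, and C6-N9 likewise goes from a triple to a double bond. The new bonds close a five-membered ring of C8, N3, C2, N9 and C6, with the methoxymethyl group on C8 and the methyl group on C6. As drawn, from left to right, this step is a 1,3-dipolar cycloaddition of a nitrile ylide to a nitrile.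

How high does the saddle point stand? And what becomes of that height as each term joins the bare electronic energy?

Here barriers are counted from the separated molecules; unless something else is named they are given in electronic energy, in the gas phase, at ωB97M-V/def2-TZVP//B3LYP-D3(BJ)/def2-SVP. The bare electronic energy comes first, and the calculation gives a 5.1 kcal/mol barrier in electronic energy above the separated molecules at ωB97M-V/def2-TZVP//B3LYP-D3(BJ)/def2-SVP in the gas phase. Zero-point energy is the vibrational energy that a molecule keeps even in its lowest vibrational level. Including it, the step has a 6.4 kcal/mol barrier in electronic energy with zero-point energy above the separated molecules at ωB97M-V/def2-TZVP//B3LYP-D3(BJ)/def2-SVP in the gas phase. Counted as a shift, going from electronic energy to electronic energy with zero-point energy at B3LYP-D3(BJ)/def2-SVP in the gas phase raises the barrier, counted from the separated molecules, by 1.3 kcal/mol.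

Enthalpy is the next kind, and the saddle point carries a 5.9 kcal/mol barrier in enthalpy above the separated molecules at ωB97M-V/def2-TZVP//B3LYP-D3(BJ)/def2-SVP in the gas phase. As a shift, going from electronic energy to enthalpy at B3LYP-D3(BJ)/def2-SVP in the gas phase moves the barrier, counted from the separated molecules, by 0.8 kcal/mol, which counts as about the same.

Free energy comes next, and here the step shows an 18.3 kcal/mol barrier in free energy (harmonic, 1 atm) above the separated molecules at ωB97M-V/def2-TZVP//B3LYP-D3(BJ)/def2-SVP in the gas phase. Counted as a shift, going from electronic energy to free energy (harmonic, 1 atm) at B3LYP-D3(BJ)/def2-SVP in the gas phase raises the barrier, counted from the separated molecules, by 13.2 kcal/mol. The treatment of the low modes is the following setting, and the calculation puts an 18.9 kcal/mol barrier in free energy (low modes after Grimme, 1 atm) above the separated molecules at ωB97M-V/def2-TZVP//B3LYP-D3(BJ)/def2-SVP in the gas phase on the saddle point.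

The standard state is the last setting. The harmonic treatment then carries a 16.4 kcal/mol barrier in free energy (harmonic, 1 M) above the separated molecules at ωB97M-V/def2-TZVP//B3LYP-D3(BJ)/def2-SVP in the gas phase. The treatment of the low modes carries a 17.0 kcal/mol barrier in free energy (low modes after Grimme, 1 M) above the separated molecules at ωB97M-V/def2-TZVP//B3LYP-D3(BJ)/def2-SVP in the gas phase. As a shift, going from electronic energy to free energy (low modes after Grimme, 1 M) at B3LYP-D3(BJ)/def2-SVP in the gas phase raises the barrier, counted from the separated molecules, by 11.9 kcal/mol.

The step leads to the ring `COCC1=NCN=C1C`. The step has a -56.6 kcal/mol reaction energy in electronic energy between the minima at the two ends of the path at B3LYP-D3(BJ)/def2-SVP in the gas phase. The path has a -60.4 kcal/mol reaction energy in electronic energy between the minima at the two ends of the path at ωB97M-V/def2-TZVP//B3LYP-D3(BJ)/def2-SVP in the gas phase.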